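The bonds to name in `C1CCC([C:5](=[CH2:4])/[CH:3]=[CH:7]\[CH3:8])C1>>C1CCC(/[C:5]([CH3:4])=[CH:3]/[CH:7]=[CH2:8])C1` are H8-C4, which has to form, and H8-C8, which has to break. The step drawn here, read from left to right, is a [1,5]-sigmatropic hydrogen shift.

Now, what are you looking at on the left? It is a conjugated diene attached to a cyclopentane ring. Read along its open carbon chain and you meet C4, C5, C3, C7 and C8, in that order. C4 is a terminal methylene carbon, doubly bonded to C5. C5 carries no hydrogen: besides C4 and C3, its partner is the cyclopentyl group. C3 and C7 each carry one hydrogen and share the second double bond, and across that double bond C5 and C8 stand cis as drawn. C8 is a methyl group on C7, and H8 is one of its three hydrogens.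

And on the right? You have an isomer, again a conjugated diene, with the cyclopentyl group still on C5. C8 is now a terminal methylene carbon, doubly bonded to C7. C4 is now a methyl group on C5, and it holds the former H8. The other double bond lies between C3 and C5, and as drawn C4 and C7 stand cis across it.

So how do the bonds change? Take them one at a time. C8 gives up H8: H8-C8 breaks. C4 takes up H8: H8-C4 forms. That is one bond to hydrogen lost and one gained. The other four changes lie in the carbon chain. C8-C7 rises to a double bond. C3-C5 rises to a double bond. C7-C3 drops to a single bond. C5-C4 drops to a single bond. No carbon-carbon bond forms or breaks: the chain keeps its order of atoms, and what changes is where its two double bonds stand.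

What sits at the reacting atoms? C8 has C7 as its one carbon neighbour, and C7 bears one hydrogen. C4 has C5 as its one carbon neighbour, and C5 bears the ring. The ring carries no label, and none of its bonds changes. Every heavy atom here is carbon, and neither side has a formal charge.

How far a bond has come means the share that it has made of its change in Wiberg bond order between the path's two ends; energies are electronic, at B3LYP-D3(BJ)/def2-SVP, in the gas phase, counted from the minimum at the reactant end of the path. 32.4 kcal/mol is the barrier, -0.8 kcal/mol the reaction energy. The saddle point has H8-C4 at 1.44 Å (bond order 0.46) and H8-C8 at 1.43 Å (bond order 0.47). On the mean the two forming and breaking bonds have come 50% of their way at the saddle point; the 508 steps of its class computed alike show a median of 49%, eight of ten between 47% and 51%: this step lies at the upper edge of that span, within a point of its end. These steps split at their median reaction energy, -3.4 kcal/mol: the half with the lower reaction energies has its saddle points at a median of 49%, the other half at 50%: within a point of each other: in this class the two halves do not part; this step is of the half with the higher reaction energies. Three classes, computed alike and ordered by their median reaction energies, each with that median and, behind it, the median of how far the bonds have come at its saddle points: 273 steps of the kind a 1,3-dipolar cycloaddition of a nitrile imine to an alkene: -56.0 kcal/mol, 23%; 43 steps of the kind a 4 pi electrocyclic ring closure of a pentadienyl cation: -19.5 kcal/mol, 29%; this step's own class, 508 steps: -3.4 kcal/mol, 49%. A next step of this step's class has 2 points to allow for around the class's median: eight of ten or more of its steps keep within that.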